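`COC/[CH:6]=[CH:8]/[CH:9]=[CH2:7].O=[N+]([O-])[CH:5]=[CH2:1]`

Six atoms make up the ring in which the bonds change at the saddle point: C7, C5, C1, C6, C8 and C9, in that sequence around the ring, and the transition state is endo. Four of them come from the diene `[CH2:7]=[CH:9]/[CH:8]=[CH:6]/COC`, the chain C6, C8, C9, C7, and two come from the alkene `[CH2:1]=[CH:5][N+](=O)[O-]`, the pair C5 and C1. As drawn, from left to right, this step is a Diels-Alder reaction. In the diene, C6 carries the methoxymethyl group and C7 is a methylene end; in the alkene, C5 carries the nitro group and C1 is a methylene end. C7-C5 and C6-C1 are the two new bonds. C9-C8 rises to a double bond. C7-C9 drops to a single bond, C8-C6 drops to a single bond, and C5-C1 drops to a single bond. The product `COC[C@H:6]1[CH:8]=[CH:9][CH2:7][C@@H:5]([N+](=O)[O-])[CH2:1]1` is a six-membered ring as drawn, with C1 between the two substituted carbons C5 and C6, and with its one double bond between C8 and C9.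

The saddle point and the minima on both sides were optimised at B3LYP-D3(BJ)/def2-SVP, and every other level here is a single point on those geometries: B3LYP-D3(BJ)/def2-TZVP, PBE0-D3(BJ)/def2-SVP and PBE0-D3(BJ)/def2-TZVP. What does a change of basis set do to the barrier of this one saddle point? What does a change of functional do, and what does a change of both? And how high is the barrier at each of the four levels? Unless something else is named, an energy here is an electronic energy at B3LYP-D3(BJ)/def2-SVP in the gas phase, and a barrier is counted from the separated molecules. For the change of basis set alone, going from B3LYP-D3(BJ)/def2-SVP to B3LYP-D3(BJ)/def2-TZVP//B3LYP-D3(BJ)/def2-SVP, in electronic energy in the gas phase, raises the barrier, counted from the separated molecules, by 4.4 kcal/mol. For the change of functional alone, going from B3LYP-D3(BJ)/def2-SVP to PBE0-D3(BJ)/def2-SVP//B3LYP-D3(BJ)/def2-SVP, in electronic energy in the gas phase, lowers the barrier, counted from the separated molecules, by 1.7 kcal/mol. For the change of both at once, going from B3LYP-D3(BJ)/def2-SVP to PBE0-D3(BJ)/def2-TZVP//B3LYP-D3(BJ)/def2-SVP, in electronic energy in the gas phase, raises the barrier, counted from the separated molecules, by 1.9 kcal/mol. With the shifts in hand, the heights themselves remain. The barrier in electronic energy above the separated molecules in the gas phase, always with the saddle point and the minima on both sides as optimised at B3LYP-D3(BJ)/def2-SVP, comes to 7.0 kcal/mol at B3LYP-D3(BJ)/def2-SVP, 11.3 kcal/mol at B3LYP-D3(BJ)/def2-TZVP, 5.3 kcal/mol at PBE0-D3(BJ)/def2-SVP and 8.8 kcal/mol at PBE0-D3(BJ)/def2-TZVP.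

The remaining question concerns the two ends of the step: how much energy separates the relaxed diene and alkene from the relaxed ring? The calculation arrives at a reaction energy of -50.6 kcal/mol in electronic energy between the separate, relaxed molecules of the two sides at B3LYP-D3(BJ)/def2-SVP in the gas phase. With the basis set changed alone comes a reaction energy of -40.8 kcal/mol in electronic energy between the separate, relaxed molecules of the two sides at B3LYP-D3(BJ)/def2-TZVP//B3LYP-D3(BJ)/def2-SVP in the gas phase. With the functional changed alone comes a reaction energy of -60.2 kcal/mol in electronic energy between the separate, relaxed molecules of the two sides at PBE0-D3(BJ)/def2-SVP//B3LYP-D3(BJ)/def2-SVP in the gas phase. With both changed comes a reaction energy of -51.8 kcal/mol in electronic energy between the separate, relaxed molecules of the two sides at PBE0-D3(BJ)/def2-TZVP//B3LYP-D3(BJ)/def2-SVP in the gas phase.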